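Notes to self on the cycloaddition `C1CC1[C:7]#[N+:4][O-:3].CN(C)/[CH:1]=[CH:8]/C#N>>CN(C)[C@@H:1]1[C:7](C2CC2)=[N:4][O:3][C@H:8]1C#N`.

Start with what sits where. In `C1CC1[C:7]#[N+:4][O-:3]` the carbon C7 carries a cyclopropyl ring and is triply bonded, as drawn, to N4, which bears the formal positive charge; O3 hangs on N4 with the formal negative charge. In `CN(C)/[CH:1]=[CH:8]/C#N` the alkene carbon C1 carries the dimethylamino group and the other alkene carbon, C8, carries the cyano group, with the two groups trans across the double bond. The product `CN(C)[C@@H:1]1[C:7](C2CC2)=[N:4][O:3][C@H:8]1C#N` is a five-membered heterocycle: the dimethylamino carbon is now joined to the cyclopropyl-bearing carbon, and the cyano carbon is joined to oxygen.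

Bookkeeping of the bonds. C7-C1 forms. O3-C8 forms. C7-N4 drops to a double bond, and C1-C8 drops to a single bond. So two new bonds close the ring, and the reacting atoms C1, C7, N4, O3 and C8 form a ring of five atoms at the saddle point.

Questions to carry along the path. Where in the stretch of bond change does the transition state lie? How far has each of the two new bonds come there? Does everything happen in a single sweep, or is there a pause? How high is the climb?

Conventions, once: bond orders are Wiberg bond orders in the IAO basis and charges are IAO charges. And for the energies, what follows is electronic energy at B3LYP-D3(BJ)/def2-SVP in the gas phase wherever nothing else is named, with each barrier counted from the complex of the two partners.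

On the shape of the path as a whole, along the path the bonds change in one stage. For the position of the top, the transition state comes at 38% of the stretch of the path in which the bonds change. Judged by how far the bond changes have come, the transition state is early. The climb itself comes out as a 27.6 kcal/mol barrier in electronic energy above the complex of the two partners at B3LYP-D3(BJ)/def2-SVP in the gas phase. A single-point check on the same geometry yields a 29.9 kcal/mol barrier in electronic energy above the complex of the two partners at ωB97M-V/def2-TZVP//B3LYP-D3(BJ)/def2-SVP in the gas phase.

Now the two new bonds at the top, compared with each other: at the transition state, O3-C8 is less advanced than C7-C1.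

Next, a look just past the saddle point. The things to watch are the two forming contacts, one at the dimethylamino carbon and one at the cyano carbon, each with its distance and bond order. In the calculation, at 48% of the stretch of the path in which the bonds change the electronic energy at B3LYP-D3(BJ)/def2-SVP in the gas phase is 25.9 kcal/mol above the complex of the two partners, with C7-C1 at 1.90 Å (bond order 0.57), O3-C8 at 2.18 Å (0.36).

A marker for each bond taken by itself is also worth keeping: C7-C1 reaches half of its change at 43% of the stretch of the path in which the bonds change, and O3-C8 reaches half of its change at 58% of that stretch.

What remains is the product end of the stretch. Look again at the same two contacts, now as ring bonds of the heterocycle, and at where the energy stands against the starting complex. Here at 99% of the stretch of the path in which the bonds change the electronic energy at B3LYP-D3(BJ)/def2-SVP in the gas phase is 5.7 kcal/mol below the complex of the two partners, with C7-C1 at 1.55 Å (bond order 0.92), O3-C8 at 1.55 Å (0.86).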